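Which groups sit on the reacting atoms? The reaction is `CO/[C:6]([CH3:9])=[CH:4]/[C:2](C)=[O:7]>>CO[C:6](=[CH2:9])/[CH:4]=[C:2](/C)[OH:7]`. C6 bears a methoxy group and the methyl carbon C9, which carries H9 among its three hydrogens. C6 is double-bonded to C4, a carbon bearing one hydrogen. C4 is joined to C2, which bears another methyl group and the carbonyl oxygen O7.

As drawn, from left to right, this step is a [1,5] sigmatropic shift of hydrogen from a methyl group, cis to the carbonyl group, to the oxygen of an enone or enal, giving a dienol.

Which bonds change between the named atoms? The H9-C9 bond breaks and the H9-O7 bond forms. C9-C6 rises to a double bond and C6-C4 drops to a single bond. C4-C2 rises to a double bond and C2-O7 drops to a single bond.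

What is new in the product? C9 is now a methylene end, and O7 is a hydroxyl oxygen on C2.

Geometries from B3LYP-D3(BJ)/def2-SVP; on them electronic energies in the gas phase, barriers from the reactant at its lowest located minimum. This step's barrier reads 27.3 kcal/mol at B3LYP-D3(BJ)/def2-SVP and 29.7 kcal/mol at ωB97M-V/def2-TZVP, a move by +2.4 kcal/mol. In its class the 225 steps computed alike have a median move of +2.9 kcal/mol; the middle eight tenths reach from +2.1 kcal/mol to +3.7 kcal/mol: this step lies inside that span. For a next step computed alike, put the ωB97M-V/def2-TZVP barrier at the B3LYP-D3(BJ)/def2-SVP barrier plus the class's median, allowance 0.8 kcal/mol: for eight of ten or more of the counted steps the allowance was enough. By themselves this step's two barriers differ by 2.4 kcal/mol; after the median is added the sum, 30.2 kcal/mol, stands 0.5 kcal/mol away, within the allowance. The 225 steps counted include this step.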